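Notes to self; read this one from the structures up. At the reactant end of the path everything sits in one six-membered ring, `O=[S@:6]1[CH2:2][CH:4]=[CH:3][C@@H:8](C2CC2)[O:1]1`. Going round it: S6 is joined to C2, C2 to C4, C4 to C3 by the ring's one carbon-carbon double bond, C3 to C8, C8 to O1, and O1 back to S6. S6 also carries a doubly bonded oxygen outside the ring, and C8 carries the cyclopropyl group. The whole step as drawn is `O=[S@:6]1[CH2:2][CH:4]=[CH:3][C@@H:8](C2CC2)[O:1]1>>O=[S:6]=[O:1].C1CC1/[CH:8]=[CH:3]/[CH:4]=[CH2:2]`.

The step drawn here, read from left to right, is a retro-hetero-Diels-Alder loss of sulfur dioxide from a sultine to a diene.

Comparing the two sides, C2-S6 and C8-O1 break, so the ring opens and two molecules stand on the right: the sulfur with both its oxygens, `O=[S:6]=[O:1]`, and the four-carbon chain with the cyclopropyl group still on C8, `[CH2:2]=[CH:4]/[CH:3]=[CH:8]/C1CC1`. In the chain, C2-C4 rises to a double bond, C3-C8 rises to a double bond and C4-C3 drops to a single bond. On the sulfur side, O1-S6 rises to a double bond. The cyclopropyl ring is drawn alike on both sides. For the transition state the calculation gives a ring of six reacting atoms, endo.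

Open for now: the height of the climb and the place of its top. Conventions for these notes: energies are given in electronic energy at B3LYP-D3(BJ)/def2-SVP in the gas phase, unless something else is named, and a barrier is counted from the minimum at the reactant end of the path. Also, by bond order is meant the Wiberg bond order in the IAO basis, by charge the IAO charge.

Watch C2-S6 and C8-O1: at 23% of the stretch of the path in which the bonds change the electronic energy at B3LYP-D3(BJ)/def2-SVP in the gas phase is 11.1 kcal/mol above the minimum at the reactant end of the path, with C2-S6 at 2.02 Å (bond order 0.69), C8-O1 at 1.64 Å (0.74).

Where does the transition state lie? The transition state comes at 46% of the stretch of the path in which the bonds change. What do C2-S6 and C8-O1 look like there? At 46% of the stretch of the path in which the bonds change the electronic energy at B3LYP-D3(BJ)/def2-SVP in the gas phase is 17.6 kcal/mol above the minimum at the reactant end of the path, with C2-S6 at 2.17 Å (bond order 0.48), C8-O1 at 1.97 Å (0.39).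

How high is the barrier? The climb comes out as a barrier in electronic energy above the minimum at the reactant end of the path at B3LYP-D3(BJ)/def2-SVP in the gas phase that comes to 17.6 kcal/mol. Next to it stands a barrier in electronic energy above the minimum at the reactant end of the path at ωB97M-V/def2-TZVP//B3LYP-D3(BJ)/def2-SVP in the gas phase that comes to 21.1 kcal/mol.

How far have the bond changes come at the transition state? Judged by how far the bond changes have come at the transition state, 53% on average (under 40% early, over 60% late), the transition state is central; the per cent of the stretch says where it lies on the way, which is another measure. The path runs in one stage.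

Look again at C2-S6 and C8-O1 beyond the transition state: at 97% of the stretch of the path in which the bonds change the electronic energy at B3LYP-D3(BJ)/def2-SVP in the gas phase is 9.0 kcal/mol above the minimum at the reactant end of the path, with C2-S6 at 2.67 Å (bond order 0.13), C8-O1 at 2.53 Å (0.06).

The point at 97% of that stretch is not the path's end: its energy stands 2.6 kcal/mol above the minimum at the product end of the path. The step comes with a reaction energy of 6.4 kcal/mol in electronic energy between the minima at the two ends of the path at B3LYP-D3(BJ)/def2-SVP in the gas phase.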